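Bonds to make and break, read off `CC(=O)/[CH:7]=[N+:5](/C)[O-:4].O=C[CH:8]=[CH2:6]>>CC(=O)[C@H:7]1[N:5](C)[O:4][CH2:6][C@@H:8]1C=O`: C7-C8 is a new bond, O4-C6 is a new bond, and nothing is cut outright. As drawn, from left to right, this step is a 1,3-dipolar cycloaddition of a nitrone to an alkene.

Now the partners, one at a time. The nitrone is `CC(=O)/[CH:7]=[N+:5](/C)[O-:4]`. Its reacting stretch runs C7, N5, O4. C7 carries one hydrogen and an acetyl group. N5 carries a methyl group and the formal positive charge, and O4 is a terminal oxygen with the formal negative charge. The alkene is `O=C[CH:8]=[CH2:6]`. C6 is its methylene end, with two hydrogens. C8 carries one hydrogen and a formyl group.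

Pairing, as drawn: the carbon end of the nitrone, C7, goes to the formyl-bearing carbon C8, and the oxygen end, O4, goes to the methylene end C6. Note the double bonds. C7-N5 drops to a single bond. C8-C6 drops to a single bond. N5-O4 is drawn as a single bond on both sides of the arrow. At the saddle point the reacting atoms form a ring of five atoms, and the transition state is endo.

The product is `CC(=O)[C@H:7]1[N:5](C)[O:4][CH2:6][C@@H:8]1C=O`. New in it: a saturated ring of five atoms holding the nitrogen and oxygen side by side. The formal charges are gone. C7 now bears the acetyl group as a ring carbon, C8 the formyl group, and both are drawn as defined stereocentres on neighbouring ring positions.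

Counted from the separated molecules: electronic energies, gas phase, geometries from B3LYP-D3(BJ)/def2-SVP throughout. From B3LYP-D3(BJ)/def2-SVP to ωB97M-V/def2-TZVP this step's barrier goes from 2.9 kcal/mol to 6.8 kcal/mol: by +3.9 kcal/mol. For that change the class's median is +5.3 kcal/mol over 299 steps computed alike; eight of ten lie between +4.1 kcal/mol and +6.8 kcal/mol; this step lies under the lower end of that span. Add the class's median to a barrier at B3LYP-D3(BJ)/def2-SVP: in eight of ten or more of these steps the sum lay within 1.5 kcal/mol of the barrier at ωB97M-V/def2-TZVP; on a next step of the class allow for as much. For this step too the sum came within the allowance: 8.2 kcal/mol, 1.4 kcal/mol from its barrier at ωB97M-V/def2-TZVP.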